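`[CH:6]#[N+:7][O-:9].C[C:5](C)=[CH:3]Cl`

What does putting a formyl group in place of the chlorine on C3 do to this nitrile oxide addition?

Let us go slowly and read the drawings before touching any number. The dipole `[CH:6]#[N+:7][O-:9]` has C6 at one end and O9 at the other. The two partners are the alkenes `C[C:5](C)=[CH:3]Cl` and `C[C:5](C)=[CH:3]C=O`, and in each the double bond joins C5 to C3. C5 carries two methyl groups in both alkenes. C3 carries a hydrogen and the group that varies: a chlorine in the chloro member, a formyl group in the formyl member. In both reactions C6-C5 forms and O9-C3 forms. The varied group therefore sits directly on an atom that gains a bond.

The forecaster assumed that the shared dimethyl end would cancel from the comparison. The forecaster reasoned that a formyl group conjugated with the double bond would pull the empty orbital of the alkene down and would concentrate it on C5. It reasoned that negative character at C3 would spread into the carbonyl. The forecaster argued that the chlorine would be a weak withdrawer offering no such sink. The forecaster expected the formyl member to have the lower barrier and guessed a size for the gap.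

Unless something else is named, an energy here is an electronic energy at ωB97M-V/def2-TZVP on geometries from B3LYP-D3(BJ)/def2-SVP in the gas phase, and a barrier is counted from the separated molecules. The blind forecast that the formyl member would have the lower barrier holds: the barrier in electronic energy above the separated molecules at ωB97M-V/def2-TZVP//B3LYP-D3(BJ)/def2-SVP in the gas phase for the chloro member, 19.4 kcal/mol, is higher than that for the formyl member, 16.3 kcal/mol. On the size of the effect, the blind forecast of 3.5 kcal/mol for the gap by which the formyl member would lie below the other, both barriers taken in electronic energy above the separated molecules at ωB97M-V/def2-TZVP//B3LYP-D3(BJ)/def2-SVP in the gas phase, came out 0.4 kcal/mol too large, which counts as a hit. Between the two members, the barrier in electronic energy above the separated molecules at ωB97M-V/def2-TZVP//B3LYP-D3(BJ)/def2-SVP in the gas phase of the chloro member lies 3.1 kcal/mol above that of the formyl member.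

Now to the two transition states. The varied group stands on C3. The next bond to ask about is O9-C3. The optimised structures have C6-C5 at 2.14 Å and O9-C3 at 2.42 Å at the transition state of the chloro member, and C6-C5 at 2.09 Å and O9-C3 at 2.44 Å at the transition state of the formyl member. By bond order is meant the Wiberg bond order in the IAO basis, at B3LYP-D3(BJ)/def2-SVP. Looking at O9-C3 and at how far each bond has come, the two members are about the same in the O9-C3 distance, the share of its change in bond order that C6-C5 has made and the share of its change in bond order that O9-C3 has made, all at the transition state.

The other forming bond is C6-C5, at the carbon next to the one that holds the varied group. C6-C5 at the transition state of the formyl member, 2.09 Å, is shorter than that bond at the transition state of the chloro member, 2.14 Å. Within the formyl member, at the transition state of the formyl member, C6-C5 is further along than O9-C3. Along the path as a whole, the transition state is early in both members.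

The step ends at the closed rings `CC1(C)C=NO[C@@H]1Cl` and `CC1(C)C=NO[C@H]1C=O`, and the reaction energy in electronic energy between the separate, relaxed molecules of the two sides at ωB97M-V/def2-TZVP//B3LYP-D3(BJ)/def2-SVP in the gas phase for the chloro member, -48.5 kcal/mol, is lower than that for the formyl member, -43.7 kcal/mol. Returning to the barriers, the barrier in electronic energy above the separated molecules at B3LYP-D3(BJ)/def2-SVP in the gas phase for the chloro member, 14.7 kcal/mol, is higher than that for the formyl member, 11.5 kcal/mol.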